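`O=[C:8](O)[CH3:2].C[NH:3]C`

The two reactions share one partner, `[CH3:2][C:8](=O)O`, whose carbonyl carbon C8 carries the methyl carbon C2, a carbonyl oxygen and a hydroxy group. The other partner is a secondary amine or a hydroxylamine, with H3 on N3: `C[NH:3]C` in the methyl member and `C[NH:3]O` in the hydroxy member. The varied group sits directly on N3, an atom that is bonded to H3 in the reactant and to C8 in the product. Written with labels, the methyl member is `O=[C:8](O)[CH3:2].C[NH:3]C>>C[N:3](C)[C:8](=O)O.[CH4:2]`. N3-C8 forms and H3-C2 forms, while N3-H3 breaks and C2-C8 breaks. At the saddle point the four reacting atoms make a ring of four atoms, and the products are a carbamic acid and methane.

From the structures the forecaster expected a high barrier for either partner. The forecaster reasoned that two methyl groups on nitrogen would support its attack on the carbonyl carbon, but that they would make H3 less willing to leave. For the hydroxy member the forecaster argued that the neighbouring oxygen lone pair would keep nitrogen a strong nucleophile, and that the same oxygen would make the bond from nitrogen to H3 more acidic. The forecaster judged the transfer of H3 to the methyl carbon to be the hardest part of the step. The forecaster thought that the hydroxy hydrogen could also reach the carbonyl oxygen and spread its charge. The hydroxy member was expected to have the lower barrier.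

On the convention for what follows: unless something else is named, an energy here is an electronic energy at B3LYP-D3/TZVP in the gas phase, and a barrier is counted from the separate reactants, each as the data set optimised it on its own. The energies are the RGD1 data set's own, at B3LYP-D3/TZVP; the set assigned each saddle point to its reaction with a trained classifier and reports no path followed from any of them at a DFT level; bond orders and charges are ours, at B3LYP-D3(BJ)/def2-SVP on the data set's geometries. The blind forecast that the hydroxy member would have the lower barrier does not hold: the barrier in electronic energy at B3LYP-D3/TZVP in the gas phase (above the separate reactants, each as the data set optimised it on its own) for the hydroxy member, 64.2 kcal/mol, is higher than that for the methyl member, 62.4 kcal/mol. As a difference between the members, the barrier in electronic energy at B3LYP-D3/TZVP in the gas phase (above the separate reactants, each as the data set optimised it on its own) of the hydroxy member lies 1.8 kcal/mol above that of the methyl member. On the size of the gap: the blind forecast of 3.0 kcal/mol for the gap by which the hydroxy member would lie below the other, both barriers taken in electronic energy at B3LYP-D3/TZVP in the gas phase (above the separate reactants, each as the data set optimised it on its own), came out 4.8 kcal/mol too large.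

The two saddle points can now be set side by side; the bond orders are of Wiberg's kind, in the IAO basis and the charges are IAO charges, at B3LYP-D3(BJ)/def2-SVP on the data set's geometries. The group stands on N3. The bonds of N3 are the ones to ask about at once. For the carbon-nitrogen bond, at the transition state of the methyl member, N3-C8 is further along than N3-H3, and at the transition state of the hydroxy member, N3-C8 is further along than N3-H3. Against the breaking carbon-carbon bond, C2-C8 and N3-C8 are about equally far along at the transition state of the methyl member, and C2-C8 and N3-C8 are about equally far along at the transition state of the hydroxy member. Next comes the bond from H3 to the departing carbon: C2-C8 is further along than H3-C2 at the transition state of the methyl member, and at the transition state of the hydroxy member, C2-C8 is further along than H3-C2. In overall position, the transition state is central in both members. In geometry and in part of the charges, the two members are about the same in the H3-C2 distance, the N3-C8 distance, the N3-H3 distance, the C2-C8 distance, the charge on H3 and the charge on C8, all at the transition state. Two charges remain. On the substituted atom, the charge on N3 at the transition state of the hydroxy member, 0.00 e, is more positive than that at the transition state of the methyl member, -0.16 e. On the departing carbon, the charge on C2 at the transition state of the methyl member, -0.73 e, is more negative than that at the transition state of the hydroxy member, -0.70 e. For the two sides of the step, the reaction energy in electronic energy at B3LYP-D3/TZVP in the gas phase (between the molecules of the two sides, each as the data set optimised it on its own) for the hydroxy member, -12.1 kcal/mol, is higher than that for the methyl member, -19.4 kcal/mol.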